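To the forecaster the step was only structures and a list of changing bonds, and it saw no number from the calculation. The step as drawn is `C[C@H:4]([O:1][CH:5]=[CH2:8])[C:2]#[C:3]c1ccncc1>>C[CH:4]=[C:2]=[C:3](c1ccncc1)[CH2:8][CH:5]=[O:1]`. As drawn, from left to right, this step is a propargyl Claisen-type [3,3]-sigmatropic rearrangement to an allene. In the computed transition state, the group on the carbon losing its bond to oxygen is pseudo-axial: seen along the breaking bond, it lies nearer than that carbon's hydrogen to the carbon beyond the oxygen; the pseudo-equatorial arrangement was not computed, so this barrier is that of the pseudo-axial arrangement alone and is not shown to be the reaction's lowest.

Start with what the drawing shows. On the left, O1 links the vinyl carbons C5 and C8 to C4. C4 carries a methyl group, a hydrogen and the alkyne carbon C2. C3, the other alkyne carbon, carries the pyridine ring. On the right, C8 is bonded to C3, C5 and O1 make up the aldehyde, and C4, C2 and C3 make up the allene, with C2 in the middle. So C8-C3 forms and O1-C4 breaks, while C5-O1 and C4-C2 rise to double bonds, C2-C3 drops to a double bond and C8-C5 drops to a single bond.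

The forecaster reasoned that the electrons would shift around the ring in one motion, with no charged intermediate needed. It reasoned that the barrier would depend mainly on bending the straight alkyne toward the transition state and on how well the two partial bonds were stabilised. The forecaster expected the pyridine ring on C3 to help by conjugating with the developing allene. The forecaster thought that the methyl group on C4 would let that carbon take up some positive character as O1-C4 stretched. The forecaster expected a long forming distance at C8-C3 and a shorter breaking distance at O1-C4. The forecaster judged that making the aldehyde would take the step strongly downhill. It still expected a central transition state because both partial bonds would have to develop together around the ring. The forecaster concluded with one figure for the barrier and one for each distance.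

Now the calculation, beginning with the bond that is lost. The reactant has O1-C4 at 1.43 Å at the reactant end of the path. The saddle point has O1-C4 at 1.89 Å at the transition state. The forecast of 1.95 Å for O1-C4 is 0.06 Å longer than the calculated value and counts as a hit.

Next comes the new bond, which ends up as C8-C3 at 1.52 Å at the product end of the path. Across the ring from the breaking bond, the computed structure has C8-C3 at 2.29 Å at the transition state. The forecast of 2.30 Å for C8-C3 is 0.01 Å longer than the calculated value and counts as a hit.

Lengths say where the atoms sit, and bond orders say how far the bonding has come. Bond orders are Wiberg bond orders in the IAO basis and charges are IAO charges, at B3LYP-D3(BJ)/def2-SVP. The saddle point carries an O1-C4 bond order of 0.44 at the transition state and a C8-C3 bond order of 0.29. On the oxygen side of the ring sit a C5-O1 bond order of 1.38 and a C8-C5 bond order of 1.52. On the alkyne side sit a C4-C2 bond order of 1.36 and a C2-C3 bond order of 2.36.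

The charges can be read the same way, atom by atom. The oxygen starts with -0.33 e on O1 at the reactant end of the path, and the saddle point has -0.42 e on O1 at the transition state. The vinyl end starts with -0.36 e on C8 at the reactant end of the path, and the saddle point has -0.31 e on C8 at the transition state.

How far have the two drawn bonds come? O1-C4 stands at 53% of its change in bond order, and C8-C3 stands at 29% of its change in bond order. On average the two forming and breaking bonds stand at 41% of their change in bond order. At the transition state, O1-C4 is further along than C8-C3. The blind forecast that the transition state would be central holds: the transition state is central.

That leaves the energies, and the route itself is simple. The path runs in one stage. Barriers are counted from the minimum at the reactant end of the path; unless something else is named they are given in electronic energy with zero-point energy, in the gas phase, at ωB97M-V/def2-TZVP//B3LYP-D3(BJ)/def2-SVP. The step as a whole comes with a reaction energy in electronic energy with zero-point energy between the minima at the two ends of the path at ωB97M-V/def2-TZVP//B3LYP-D3(BJ)/def2-SVP in the gas phase that comes to -21.0 kcal/mol. For the climb to the saddle point, the calculation gives a barrier in electronic energy with zero-point energy above the minimum at the reactant end of the path at ωB97M-V/def2-TZVP//B3LYP-D3(BJ)/def2-SVP in the gas phase that comes to 30.3 kcal/mol. The blind forecast of 29.0 kcal/mol for the barrier in electronic energy with zero-point energy above the minimum at the reactant end of the path at ωB97M-V/def2-TZVP//B3LYP-D3(BJ)/def2-SVP in the gas phase lies 1.3 kcal/mol under the calculated value and counts as a hit.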